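Let us put the step on the board: `F/[CH:5]=[CH:3]/[CH2:6][O:1][C:9](C(Cl)(Cl)Cl)=[NH:8]>>F[C@@H:5]([NH:8][C:9](C(Cl)(Cl)Cl)=[O:1])[CH:3]=[CH2:6]`. We start with what sits on the reacting atoms. C5 carries a fluorine and one hydrogen, and it is doubly bonded to C3. C6 is a methylene end tied to O1. C9 carries the trichloromethyl group; it is bonded to O1 and doubly bonded to N8, which holds one hydrogen.

Now we read across the arrow. N8-C5 forms and O1-C6 breaks. In the same step, C9-O1 rises to a double bond and N8-C9 drops to a single bond. C6-C3 rises to a double bond and C3-C5 drops to a single bond. The step drawn here, read from left to right, is a [3,3]-sigmatropic rearrangement of an allylic imidate to an amide (the Overman type). At the saddle point the reacting atoms form a ring of six atoms, and its shape is a chair.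

We take the saddle point and the minima on both sides as optimised at B3LYP-D3(BJ)/def2-SVP in the gas phase. Every other level on our board is a single point on those structures. How high is the barrier at the level of the geometry, and what is the reaction energy? What does each further level give for this same step?

Unless something else is named, an energy here is an electronic energy at B3LYP-D3(BJ)/def2-SVP in the gas phase and a barrier is counted from the reactant at its lowest located minimum. We begin at the level of the geometry, where the calculation gives a 28.9 kcal/mol barrier at B3LYP-D3(BJ)/def2-SVP in the gas phase, in electronic energy, above the reactant at its lowest located minimum. For the whole step it then shows a -22.3 kcal/mol reaction energy at B3LYP-D3(BJ)/def2-SVP in the gas phase, in electronic energy, between the reactant and the product, each at its lowest located minimum.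

Next we keep the same structures and turn to B3LYP-D3(BJ)/def2-TZVP. This single point yields a 28.4 kcal/mol barrier at B3LYP-D3(BJ)/def2-TZVP//B3LYP-D3(BJ)/def2-SVP in the gas phase, in electronic energy, above the reactant at its lowest located minimum. Beside it we write a -20.5 kcal/mol reaction energy at B3LYP-D3(BJ)/def2-TZVP//B3LYP-D3(BJ)/def2-SVP in the gas phase, in electronic energy, between the reactant and the product, each at its lowest located minimum. How does that barrier stand against our reference? With B3LYP-D3(BJ)/def2-SVP as the reference, B3LYP-D3(BJ)/def2-TZVP//B3LYP-D3(BJ)/def2-SVP moves the barrier, counted from the reactant at its lowest located minimum, by no more than 0.5 kcal/mol, in electronic energy in the gas phase: the two values count as about the same.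

Our last level is again a single point on those structures. Here the calculation arrives at a 31.1 kcal/mol barrier at B3LYP/6-31G(d)//B3LYP-D3(BJ)/def2-SVP in the gas phase, in electronic energy, above the reactant at its lowest located minimum. For the whole step we note a -19.4 kcal/mol reaction energy at B3LYP/6-31G(d)//B3LYP-D3(BJ)/def2-SVP in the gas phase, in electronic energy, between the reactant and the product, each at its lowest located minimum. We put the same question to this barrier, and with B3LYP-D3(BJ)/def2-SVP as the reference, B3LYP/6-31G(d)//B3LYP-D3(BJ)/def2-SVP gives a barrier, counted from the reactant at its lowest located minimum, that is 2.2 kcal/mol higher, in electronic energy in the gas phase.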